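`C=C[C:5]([CH:1]=[CH2:8])=[O:2].C1C[CH:4]=[CH:3]O1>>C=C[C:5]1=[CH:1][CH2:8][C@H:3]2OCC[C@H:4]2[O:2]1`

`c1coc([C:5]([CH:1]=[CH2:8])=[O:2])c1.C1C[CH:4]=[CH:3]O1>>c1coc([C:5]2=[CH:1][CH2:8][C@@H:3]3OCC[C@@H:4]3[O:2]2)c1`

Taken from left to right as drawn, each of the two reactions is a hetero-Diels-Alder reaction of a heterodiene with an alkene.

Same in the vinyl member and the 2-furyl member: the alkene on the left-hand side, a five-membered ring with one ring oxygen, where C3 carries that oxygen and C4 is double-bonded to C3. Also the same: the heterodiene chain of the other left-hand molecule, with O2 double-bonded to C5, C5 singly bonded to C1, and C1 double-bonded to the end carbon C8. Right-hand side, in both: one molecule, with a new six-membered ring of O2, C5, C1, C8, C3 and C4, fused to the five-membered ring at C3 and C4. New bonds: C8-C3 forms, O2-C4 forms. C1-C5 rises to a double bond. C5-O2 drops to a single bond, C8-C1 drops to a single bond, C3-C4 drops to a single bond. The one changed group stands on C5: a vinyl group in the vinyl member, a 2-furyl group in the 2-furyl member, joined to C5 through the ring carbon beside the furan oxygen. On both sides, then, the group sits directly on an atom whose bonds change.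

Structures are not part of the comparison: reactants and products are those optimised at B3LYP-D3(BJ)/def2-SVP for both levels; the four reaction energies are electronic energies, computed for the gas phase; a reaction energy is, for both members, the difference between the separate, relaxed molecules of the two sides, left-hand side subtracted from right-hand side; a difference of 1.0 kcal/mol or less is too close to call; above that, the lower reaction energy is the more negative or less positive one.

At B3LYP-D3(BJ)/def2-SVP the vinyl member shows a reaction energy of -33.0 kcal/mol, the 2-furyl member one of -29.7 kcal/mol; the two differ by 3.3 kcal/mol, with the vinyl member the lower.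

The reaction energies at ωB97M-V/def2-TZVP are -32.1 kcal/mol (the vinyl member) and -29.6 kcal/mol (the 2-furyl member); the vinyl member's reaction energy is the lower of the two, by 2.5 kcal/mol.

Subtracting the vinyl member's reaction energy from the 2-furyl member's gives the energy of a formal exchange: the 2-furyl member's reaction forwards, the vinyl member's backwards.

The vinyl member's reaction energy shifts by +0.9 kcal/mol between B3LYP-D3(BJ)/def2-SVP and ωB97M-V/def2-TZVP; the 2-furyl member's shifts by +0.1 kcal/mol; that takes the difference from +3.3 kcal/mol to +2.5 kcal/mol: a change of 0.8 kcal/mol.

For this class the count runs over 112 pairs, which draw on 141 reactions: a reaction energy shifts by 0.7 kcal/mol in the median, a difference by 0.2 kcal/mol (sizes only); eight in ten differences change by 0.6 kcal/mol at most; ranking is possible at B3LYP-D3(BJ)/def2-SVP for 76 pairs: at ωB97M-V/def2-TZVP the ranking comes out the same in 74, opposite in none, too close to call in 2; this pair was itself counted for the class.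

For a pair of the class that was not counted, the difference at B3LYP-D3(BJ)/def2-SVP serves as the estimate at ωB97M-V/def2-TZVP, to within 0.6 kcal/mol eight times out of ten; of the 76 ranked pairs the ranking survives in 74; a difference changes by 0.2 kcal/mol in the median, a reaction energy on its own shifts by 0.7 kcal/mol: at least twice as much; what is measured is the change of level, not the error of either level.

The rule, applied to this pair, misses by 0.8 kcal/mol, outside the 0.6 kcal/mol allowed; the ranking is the same both times: the vinyl member lies lower at B3LYP-D3(BJ)/def2-SVP and at ωB97M-V/def2-TZVP.

How often such an estimate holds was counted on some computed cases of the class; for further cases it may hold less often.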